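`c1ccc([C:9]#[N+:3][N-:1][C:5](c2cccnc2)=[CH2:4])cc1>>c1ccc([C:9]2=[N:3][N:1]=[C:5](c3cccnc3)[CH2:4]2)cc1`

`COC(OC)[C:5](=[CH2:4])[N-:1][N+:3]#[C:9]c1ccccc1>>COC(OC)[C:5]1=[N:1][N:3]=[C:9](c2ccccc2)[CH2:4]1`

Taken from left to right as drawn, each of the two reactions is a 1,5-electrocyclisation of an N-vinyl nitrile imine.

The 3-pyridyl member and the dimethoxymethyl member share one reacting chain: five atoms in a row, C4, C5, N1, N3 and C9, with a methylene carbon, C4, at one end and a phenyl-bearing carbon, C9, at the other. On the left-hand side of each reaction, that chain is open. C4 is double-bonded to C5, C5 is singly bonded to N1, N1 carries a formal negative charge, N3 carries a formal positive charge, and N3 is triple-bonded to C9. On the right-hand side, the two ends of the chain are joined, so each product is a five-membered ring with no formal charges. The new bond is C9-C4, a single bond, and no pair of atoms loses its bond altogether. C5-C4 drops to a single bond. N1-C5 rises to a double bond. C9-N3 drops to a double bond. The one group that changes from member to member stands on C5. In the 3-pyridyl member it is a pyridine ring joined through a ring carbon; in the dimethoxymethyl member it is a carbon bearing one hydrogen and two methoxy groups. On both sides of each reaction, that group sits directly on C5, an atom whose bonds change, and C5 lies between C4 and N1.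

The structures of reactants and products were optimised once, in the gas phase, and both media use them; which member has the lower, that is the more negative, reaction energy is said only for differences above 1.0 kcal/mol; for both members the reaction energy is taken between the reactant and the product, each at its lowest located minimum, right-hand side less left-hand side; what is compared throughout is the electronic reaction energy at B3LYP-D3(BJ)/def2-SVP.

In the gas phase the 3-pyridyl member shows a reaction energy of -41.9 kcal/mol, the dimethoxymethyl member one of -40.3 kcal/mol, so that the 3-pyridyl member lies 1.6 kcal/mol lower.

The 3-pyridyl member has a reaction energy of -45.1 kcal/mol in a conductor-like polarizable continuum model of acetonitrile, the dimethoxymethyl member one of -42.5 kcal/mol; the difference comes to 2.6 kcal/mol, and the lower value belongs to the 3-pyridyl member.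

The difference, the dimethoxymethyl member's reaction energy less the 3-pyridyl member's, is itself a reaction energy: that of a formal exchange, the dimethoxymethyl member's reaction run forwards and the 3-pyridyl member's run backwards.

Putting the conductor-like model of acetonitrile in place of the gas phase shifts the 3-pyridyl member's reaction energy by -3.2 kcal/mol and the dimethoxymethyl member's by -2.2 kcal/mol; that takes the difference from +1.6 kcal/mol to +2.6 kcal/mol: a change of 1.0 kcal/mol.

For 86 counted pairs from 59 reactions of the class, this change of medium shifts a reaction energy by 3.5 kcal/mol and the difference within a pair by 0.5 kcal/mol, median sizes; in eight pairs out of ten the difference changes by at most 1.0 kcal/mol; a lower member can be named in the gas phase in 54 pairs: in the conductor-like model of acetonitrile the same member is lower in 44, the other in none, and the call is too close in 10; this pair was itself counted for the class.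

Looking ahead to the next pair of this class, the difference in the gas phase serves as the estimate in the conductor-like model of acetonitrile, to within 1.0 kcal/mol eight times out of ten; of the 54 ranked pairs the ranking survives in 44; a difference changes by 0.5 kcal/mol in the median, a reaction energy on its own shifts by 3.5 kcal/mol: at least twice as much; the 1.0 kcal/mol reflects how the differences scatter, not how accurate the continuum model is.

This pair's own difference changes by 1.0 kcal/mol between the two settings, within the rule's 1.0 kcal/mol; the ranking is the same both times: the 3-pyridyl member lies lower in the gas phase and in the conductor-like model of acetonitrile.

How often such an estimate holds was counted on some computed cases of the class; for further cases it may hold less often.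

On the same geometries the more reliable ωB97M-V/def2-TZVP gives gas-phase reaction energies of -52.4 kcal/mol for the 3-pyridyl member and -51.7 kcal/mol for the dimethoxymethyl member.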